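`C1CC1[C:3]#[N+:9][O-:7].COC[C:5]#[CH:6]`

The bonds change in a ring of five atoms, C3, N9, O7, C5 and C6, assembled from two molecules in `C1CC1[C:3]#[N+:9][O-:7].COC[C:5]#[CH:6]>>COC[c:5]1[o:7][n:9][c:3](C2CC2)[cH:6]1`. One molecule contributes a chain of three atoms: C3 carries a cyclopropyl ring and is triple-bonded to N9, which holds a formal positive charge, and N9 is single-bonded to O7, which holds a formal negative charge. The other molecule contributes two atoms joined by a triple bond at the end of an ether chain: C6 carries one hydrogen, and C5 carries a methylene group whose oxygen bears a methyl group. C3-C6 forms between the carbon end of the three-atom chain and the hydrogen-bearing carbon, and O7-C5 forms between the oxygen end and the carbon that carries the methylene group. The triple bonds C3-N9 and C6-C5 drop in order. The new ring of the product has O7 between N9 and C5, and the formal charges on N9 and O7 are gone; C3 now bears N9, C6 and the cyclopropyl ring, and C6 bears C3, C5 and its hydrogen. The numbers of 42 reactions of our own computing, each, as drawn, a 1,3-dipolar cycloaddition of a nitrile oxide to an alkyne, stand together on a card (a summary in numbers, counted over reactions of one class) of this reaction's class; these reactions all pair a nitrile oxide with a terminal alkyne; of each the card counts the path that bonds the substituted carbon of the alkyne to the oxygen end of the dipole. The level is ωB97M-V/def2-TZVP//B3LYP-D3(BJ)/def2-SVP in the gas phase, the energies are electronic, and a barrier counts from the separated molecules. The card's barriers: median 11.2 kcal/mol; eight in ten from 8.6 kcal/mol to 14.7 kcal/mol. With each member left out in turn, the median of the others misses its barrier by 2.3 kcal/mol on the mean and comes within two kcal/mol for 50% of them. This reaction's own estimate, made without it, is 11.1 kcal/mol. Computed for this reaction itself, the barrier is 12.1 kcal/mol. The range of eight in ten of the card's barriers has this one inside it. The estimate came out 1.0 kcal/mol too low, a miss smaller than the card's mean error of 2.3 kcal/mol. At the saddle point, C3-C6 spans 2.10 Å to 2.21 Å over the card's middle eight tenths, is estimated at 2.16 Å and calculated at 2.20 Å; O7-C5 spans 2.39 Å to 3.02 Å over the card's middle eight tenths, is estimated at 2.68 Å and calculated at 2.38 Å.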